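Before any number, what do the two paths share? Both begin from the same pair of molecules, the azide `CC(C)[N:8]=[N+:5]=[N-:4]` and the alkene `C[C:1](C)=[CH:7]OC(F)(F)F`. In the azide, N8 carries the isopropyl group, N5 stands in the middle of the chain and N4 is its terminal nitrogen. In the alkene, C1 carries two methyl groups, and C7 carries one hydrogen and the trifluoromethoxy group. Each path joins the two ends of the nitrogen chain to the two alkene carbons, so each closes a five-membered ring of N8, N5, N4, C7 and C1. Two bonds form on each path, none is drawn as breaking, and C1-C7 and N5-N8 each drop to a single bond.

What differs is the pairing. One path, `CC(C)[N:8]=[N+:5]=[N-:4].C[C:1](C)=[CH:7]OC(F)(F)F>>CC(C)[N:8]1[N:5]=[N:4][C@H:7](OC(F)(F)F)[C:1]1(C)C`, is the methyl-bearing carbon at substituted nitrogen path: N8-C1 forms and N4-C7 forms, giving `CC(C)N1N=N[C@H](OC(F)(F)F)C1(C)C`. The other, `CC(C)[N:8]=[N+:5]=[N-:4].C[C:1](C)=[CH:7]OC(F)(F)F>>CC(C)[N:8]1[N:5]=[N:4][C:1](C)(C)[C@@H:7]1OC(F)(F)F`, is the methyl-bearing carbon at terminal nitrogen path: N8-C7 forms and N4-C1 forms, giving `CC(C)N1N=NC(C)(C)[C@@H]1OC(F)(F)F`. The drawings stop there, and a drawing carries no energy. What has to be known? How far have the new bonds come at each transition state? How high is each barrier? And what sets the two transition states apart?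

Take the substituted nitrogen path and begin with plain geometry. The saddle point shows lengths of 2.17 Å for N8-C1 and 2.12 Å for N4-C7 at the transition state of the methyl-bearing carbon at substituted nitrogen path. A distance is one measure, though, and how much of each bond is actually there is a separate question. For that measure, the bond orders are of Wiberg's kind, in the IAO basis, at B3LYP-D3(BJ)/def2-SVP. Here N8-C1 has covered 32% of the way to its product bond order at the transition state of the methyl-bearing carbon at substituted nitrogen path, and N4-C7 has covered 37% of the way to its product bond order.

The same questions go to the terminal nitrogen path, and its answers have to be fetched separately. Its reacting atoms form a ring of five atoms. The optimised structure has lengths of 2.15 Å for N8-C7 and 2.12 Å for N4-C1 at the transition state of the methyl-bearing carbon at terminal nitrogen path. In bond order, N8-C7 has covered 31% of the way to its product bond order, and N4-C1 has covered 37% of the way to its product bond order.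

Geometry alone leaves the heights open, and only energies can settle them. For all that comes next, energies are given in electronic energy at ωB97M-V/def2-TZVP//B3LYP-D3(BJ)/def2-SVP in the gas phase and a barrier is counted from the separated molecules, unless something else is named. How high, then, are the two barriers? From the methyl-bearing carbon at substituted nitrogen path to the methyl-bearing carbon at terminal nitrogen path the barrier in electronic energy above the separated molecules at ωB97M-V/def2-TZVP//B3LYP-D3(BJ)/def2-SVP in the gas phase goes down by 1.3 kcal/mol, from 22.9 kcal/mol to 21.6 kcal/mol. On that count, the methyl-bearing carbon at terminal nitrogen path is favoured over the methyl-bearing carbon at substituted nitrogen path, of the paths computed.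

What can be said about the two saddle points themselves? Return to the substituted nitrogen path, where N8-C1 at the transition state of the methyl-bearing carbon at substituted nitrogen path, 2.17 Å, is longer than N4-C7, 2.12 Å. Does that difference in distance mean that one bond has come further? In bond order, at the transition state of the methyl-bearing carbon at substituted nitrogen path, N4-C7 and N8-C1 are about equally far along. And where on the way from reactants to products do the saddle points stand? Here the transition state is early in both paths.

The products deserve the same scrutiny, as they are different rings. How do their energies compare? The reaction energy in electronic energy between the separate, relaxed molecules of the two sides at ωB97M-V/def2-TZVP//B3LYP-D3(BJ)/def2-SVP in the gas phase on the methyl-bearing carbon at substituted nitrogen path, -29.9 kcal/mol, is higher than that on the methyl-bearing carbon at terminal nitrogen path, -35.7 kcal/mol.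

One check remains for a sceptic: how far does the gap between the barriers hang on the method? In the calculation, the barrier in electronic energy above the separated molecules at B3LYP-D3(BJ)/def2-SVP in the gas phase on the methyl-bearing carbon at terminal nitrogen path, 14.7 kcal/mol, is lower than that on the methyl-bearing carbon at substituted nitrogen path, 16.7 kcal/mol.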